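The structure to examine is `Nc1nc(NCCNc2n[cH:4][c:2](-[n:10]3c(=O)c(C(F)(F)F)cc[cH:8]3)[c:7](-[c:3]3[c:5]([Cl:1])cc(Cl)c[cH:11]3)[n:6]2)ccc1[N+](=O)[O-]`. The neural network potential OrbMol v2 supplied both geometries and energies. Begin at the pyridine end of the drawing. There, a carbon bearing an amino group sits between the ring nitrogen and a carbon bearing a nitro group. From the carbon on the far side of that ring nitrogen, a chain of two methylene groups, with an amine nitrogen at each end, runs to a pyrimidine ring that holds N6, C7, C2 and C4. C7 carries a dichlorophenyl ring through C3, and the single bond C7-C3 is the moving part. No bond forms or breaks, and start and end are drawn alike. The motion is a biaryl-type turn through the plane. Of the four atoms beside the axis, C2 bears an aryl ring, N6 is bare, C5 bears a chlorine and C11 bears a hydrogen. The aryl ring on C2 is a pyridone attached through N10, with a trifluoromethyl group on the carbon beside its carbonyl. The chlorine on C5 is Cl1, and a second chlorine sits on the ring carbon opposite C3.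

The drawing leaves several things open. How far apart do the ring planes stand at each point? Which edges of the two rings pass each other? Which contacts are the tightest on the way through? Does the axis stretch? Does any other bond turn? What does the passage cost?

The angle between the two ring planes reads 2° at the saddle, against about 55° in the first minimum and about 55° in the second minimum. The dihedral angle C2-C7-C3-C5 is 177° at the transition state. At the saddle point C2 faces C11 and N6 faces C5. A second flat form, C2 beside C5, was left out. Where C2 passes C11, the nearest approach is N10···H11 at 2.13 Å. On the edge where N6 faces C5, the closest contact at the transition state is N6···Cl1 at 2.85 Å. C7-C3 measures 1.50 Å at the saddle, against 1.49 Å in the first minimum and 1.49 Å in the second minimum. C2-N10 turns as well on the way. The potential stands in for ωB97M-V with def2-TZVPD. The energies follow the same path, from the first minimum over the transition state to the second minimum. The measure is gas-phase electronic energy, from the starting form. The passage from the first minimum carries a barrier of 10.1 kcal/mol. A single starting conformer underlies the barrier. The second minimum faces a barrier of 8.0 kcal/mol for the way back. Counted from the start, the final form is 2.1 kcal/mol higher.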